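Two bonds have to be made in the step `CC(=O)/[C:8](C)=[S+:9]/[O-:5].c1coc([C:3]#[CH:1])n1>>CC(=O)[C@@:8]1(C)[S:9][O:5][CH:1]=[C:3]1c1ncco1`: C8-C3 and O5-C1. Read from the left, C8 carries a methyl group and an acetyl group and is double-bonded to S9, and S9 in turn carries O5; the formal charges stand as plus on S9 and minus on O5. The partner is a terminal alkyne: C1 holds the hydrogen, and C3 holds a five-membered ring with one oxygen and one nitrogen. On the right, C8 is bonded to C3, O5 is bonded to C1, and S9 stays bonded to both C8 and O5, so a ring of five atoms closes: C8, S9, O5, C1 and C3. C8-S9 drops to a single bond, and C3-C1, drawn triple on the left, is drawn double on the right. The hydrogen stays on C1 and the ring stays on C3. As drawn, C8 in the product is a stereocentre, holding the methyl group, the acetyl group, S9 and C3.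

The step drawn here, read from left to right, is a 1,3-dipolar cycloaddition of a sulfine (a thiocarbonyl oxide) to an alkyne. This sulfine has two forms, and this step starts from the one with the larger group on carbon across from the oxygen; its barrier and reaction energy count from that form alone.

The drawing leaves open where the transition state lies on the path and how high it stands. Here the level is B3LYP-D3(BJ)/def2-SVP in the gas phase, energies are told in electronic energy and a barrier is measured from the complex of the two partners, save where something else is named. By bond order is meant the Wiberg bond order in the IAO basis.

Along the path, the distances to watch are those between C8 and C3 and between O5 and C1. 4% into the stretch of the path in which the bonds change, the electronic energy at B3LYP-D3(BJ)/def2-SVP in the gas phase stands at 12.3 kcal/mol above the complex of the two partners; C8-C3 is 2.75 Å long (bond order 0.04), O5-C1 is 2.32 Å long (0.09).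

Where on this stretch does the transition state lie? 34% of the stretch of the path in which the bonds change lies before the transition state. Is that early or late? Early or late is judged here by the bond orders: on average the two forming bonds have come 31% of their way at the transition state (early under 40%, late over 60%), which makes it early; the place on the way, in per cent of the stretch, is a second measure. How high is the barrier? The calculation gives a barrier of 22.2 kcal/mol at B3LYP-D3(BJ)/def2-SVP in the gas phase, in electronic energy, above the complex of the two partners. Beside it stands a barrier of 30.5 kcal/mol at ωB97M-V/def2-TZVP//B3LYP-D3(BJ)/def2-SVP in the gas phase, in electronic energy, above the complex of the two partners.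

At this saddle point the reacting atoms form a ring of five atoms, and the shape is s-trans: the oxygen of the non-reacting carbonyl group on C8 lies on the side of its bond to C8 away from the double bond C8-S9. Along the path the bonds change in one stage.

On the product side of the transition state, the lengths to look at are again those of C8-C3 and O5-C1. 96% into the stretch of the path in which the bonds change, the electronic energy at B3LYP-D3(BJ)/def2-SVP in the gas phase stands at 35.0 kcal/mol below the complex of the two partners; C8-C3 is 1.62 Å long (bond order 0.91), O5-C1 is 1.37 Å long (1.08). The point at 96% of that stretch is not the path's end: its energy stands 19.2 kcal/mol above the minimum at the product end of the path. For the whole step the calculation finds a -54.2 kcal/mol reaction energy at B3LYP-D3(BJ)/def2-SVP in the gas phase, in electronic energy, between the minima at the two ends of the path. A basis as small as def2-SVP describes oxidised sulfur poorly. With the geometries unchanged, a better level, ωB97M-V/def2-TZVP, gives this step a reaction energy of -46.8 kcal/mol.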